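Draw the two reactions side by side and the change is easy to place. The dienophile is the same in both, `N#C/[CH:2]=[CH:8]/Cl`, with the cyano group on C2 and the chlorine on C8. One diene is `[CH2:7]=[CH:6]/[CH:5]=[CH:4]/C` and the other is `[CH2:7]=[CH:6]/[CH:5]=[CH:4]/COC`, and they differ only in the group on C4: a methyl group in one, a methoxymethyl group in the other. C4 is itself a reacting atom. C4-C2 forms, and C7-C8 forms at the other end of the diene. C6-C5 rises to a double bond, while C5-C4, C7-C6 and C8-C2 each drop to a single bond. The six carbons C2, C4, C5, C6, C7 and C8 make up the new ring, and the approach is exo.

The forecaster reasoned that a methyl group would push a little electron density into the diene and help C4-C2 along. It reasoned that the ether oxygen would trim that push, which should nudge the methoxymethyl barrier up slightly. The forecaster expected weak attractive contact with the chlorine and the cyano group to recover some of that loss. The forecaster expected the two barriers to come out about the same, and it guessed a gap between them.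

Unless something else is named, an energy here is an electronic energy at ωB97M-V/def2-TZVP on geometries from B3LYP-D3(BJ)/def2-SVP in the gas phase, and a barrier is counted from the separated molecules. On the two barriers, the blind forecast that the two barriers would come out about the same does not hold: the barrier in electronic energy above the separated molecules at ωB97M-V/def2-TZVP//B3LYP-D3(BJ)/def2-SVP in the gas phase for the methyl member, 18.7 kcal/mol, is higher than that for the methoxymethyl member, 17.4 kcal/mol. The blind forecast of 0.6 kcal/mol for the gap between the two barriers in electronic energy above the separated molecules at ωB97M-V/def2-TZVP//B3LYP-D3(BJ)/def2-SVP in the gas phase came out 0.7 kcal/mol too small. In the calculation, the barrier in electronic energy above the separated molecules at ωB97M-V/def2-TZVP//B3LYP-D3(BJ)/def2-SVP in the gas phase of the methoxymethyl member lies 1.3 kcal/mol below that of the methyl member.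

Now the transition states. The changed group stands on C4. The bond to ask about now is C4-C2. Here C4-C2 at the transition state of the methyl member, 2.45 Å, is longer than that bond at the transition state of the methoxymethyl member, 2.40 Å. At the other end of the diene, C7-C8 at the transition state of the methoxymethyl member, 2.15 Å, is longer than that bond at the transition state of the methyl member, 2.10 Å. Inside each member's own saddle point, C7-C8 at the transition state of the methoxymethyl member, 2.15 Å, is shorter than C4-C2, 2.40 Å, and C7-C8 at the transition state of the methyl member, 2.10 Å, is shorter than C4-C2, 2.45 Å.

For the bond changes, bond orders are Wiberg bond orders in the IAO basis, at B3LYP-D3(BJ)/def2-SVP. The two members are about the same in the share of its change in bond order that C7-C8 has made and the share of its change in bond order that C4-C2 has made, all at the transition state. As for the place on the path, the transition state is early in both members.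

The step ends in the cyclohexene ring, with its double bond between C5 and C6. At that end of the reaction, the reaction energy in electronic energy between the separate, relaxed molecules of the two sides at ωB97M-V/def2-TZVP//B3LYP-D3(BJ)/def2-SVP in the gas phase for the methyl member, -48.0 kcal/mol, and that for the methoxymethyl member, -48.4 kcal/mol, are about the same.

One more reading comes from the method behind the geometries, where the barrier in electronic energy above the separated molecules at B3LYP-D3(BJ)/def2-SVP in the gas phase for the methoxymethyl member, 10.9 kcal/mol, is lower than that for the methyl member, 12.6 kcal/mol.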